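The forecaster could see the two structures, the bonds that change, the level of theory and the medium. It could see no energy, no length and no bond order from the calculation. The reaction as drawn is `COC(=O)[C:7](C(=O)OC)=[N+:9]=[N-:4].c1coc([C:5]#[CH:8])n1>>COC(=O)[C:7]1(C(=O)OC)[N:9]=[N:4][CH:8]=[C:5]1c1ncco1`.

The step drawn here, read from left to right, is a 1,3-dipolar cycloaddition of a diazo compound to an alkyne.

Partner A is `COC(=O)[C:7](=[N+:9]=[N-:4])C(=O)OC`, which bears N4, C7 and N9, and partner B is `[CH:8]#[C:5]c1ncco1`, which bears C5 and C8.

A chemist reads the drawing like this. C7 is the diazo carbon and carries two ester groups. N9 is bonded to C7, and N4 is the end nitrogen. C5 is the inner alkyne carbon and carries the oxazole ring, while C8 is the end carbon with its hydrogen. Two bonds form, C7-C5 and N4-C8, so a five-membered ring closes through C7, N9, N4, C8 and C5.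

The forecaster started from the diazo partner. The forecaster reasoned that the two ester groups pull density away from C7. It reasoned that this should calm the diazo group and that bending it toward the transition state should cost energy. To the forecaster the oxazole ring was only mildly withdrawing, so neither partner should be a strong nucleophile. From that pairing the forecaster inferred its figure for the barrier.

The lengths came next in its thinking. The forecaster reasoned that the two ester groups on C7 and the ring on C5 should keep C7-C5 long and little developed. It reasoned that N4 is a small end atom meeting the unsubstituted C8, and it expected N4-C8 to be the shorter of the two and the better developed.

Last came the look of the transition state. The forecaster expected the step to release energy overall and expected bonding at the top to be only partly developed. Weighing those against the barrier, the forecaster concluded that the transition state should be central.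

Turning to the calculation, the level is ωB97M-V/def2-TZVP//B3LYP-D3(BJ)/def2-SVP in the gas phase, the energies are given in electronic energy and a barrier is counted from the separated molecules, unless something else is named. How high is the climb? It comes out as a barrier that comes to 19.8 kcal/mol in electronic energy above the separated molecules at ωB97M-V/def2-TZVP//B3LYP-D3(BJ)/def2-SVP in the gas phase.

The blind forecast of 22.0 kcal/mol for the barrier in electronic energy above the separated molecules at ωB97M-V/def2-TZVP//B3LYP-D3(BJ)/def2-SVP in the gas phase came out 2.2 kcal/mol too high.

Across the whole step the calculation has a -46.3 kcal/mol reaction energy in electronic energy between the separate, relaxed molecules of the two sides at ωB97M-V/def2-TZVP//B3LYP-D3(BJ)/def2-SVP in the gas phase. On the frontier orbitals of the pair, the gap from the HOMO of partner B to the LUMO of partner A at B3LYP-D3(BJ)/def2-SVP, 4.5 eV, is smaller than the gap from the HOMO of partner A to the LUMO of partner B at B3LYP-D3(BJ)/def2-SVP, 5.9 eV.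

Now the geometry at the top of the climb, where the reacting atoms form a ring of five atoms. The optimised structure has C7-C5 measuring 2.31 Å at the transition state. The forecast of 2.40 Å for C7-C5 came out 0.09 Å too long, which counts as a hit.

The other new bond shows N4-C8 measuring 2.03 Å. The forecast of 2.20 Å for N4-C8 came out 0.17 Å too long.

For scale, the finished ring has C7-C5 measuring 1.50 Å at the product end of the path and N4-C8 measuring 1.41 Å.

How far have the bonds come at the top? A length alone leaves that open, and a chemist wants a second measure. Here the charges are IAO charges and the bond orders are of Wiberg's kind, in the IAO basis, at B3LYP-D3(BJ)/def2-SVP. The two new bonds stand at C7-C5 with a bond order of 0.27 at the transition state and N4-C8 with a bond order of 0.41. Among the bonds the partners bring along, the same structure has C7-N9 with a bond order of 1.21, C5-C8 with a bond order of 2.41 and N9-N4 with a bond order of 2.28.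

The atoms can be followed as well. For C7 the calculation sets -0.17 e on C7 at the reactant end of the path beside -0.07 e on C7 at the transition state. For N4 the pair of values is -0.03 e on N4 at the reactant end of the path and -0.01 e on N4 at the transition state.

What does the path look like as a whole? Along the path the bonds change in one stage. The two new bonds come with a synchronicity of 0.86 at the transition state. In terms of progress, C7-C5 stands at 27% of its change in bond order at the transition state, and N4-C8 stands at 36% of its change in bond order. On average the two forming bonds stand at 31% of their change in bond order. The blind forecast that the transition state would be central does not hold: this is an early transition state.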